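I start from the drawing: `CC[C:6](C)=[N+:7]=[N-:4].FC(F)(F)OC[C:3]#[CH:1]>>CC[C@:6]1(C)[N:7]=[N:4][CH:1]=[C:3]1COC(F)(F)F`. C6 is the diazo carbon, and it carries a methyl group and an ethyl group. N4 is the far end of the diazo unit. C1 carries a hydrogen. C3 carries a methylene, and that methylene carries the ether oxygen. Two bonds form: C6-C3 and N4-C1. C3-C1 drops to a double bond. C6-N7 drops to a single bond. The drawn product has a ring of five atoms.

The other alkyne is `C#CCOCC`. I compare the two and find one change. Beyond the ether oxygen stands a trifluoromethyl group in one member and an ethyl group in the other. That group sits on no atom that gains a bond, and on no atom next to one.

What did the structures suggest before any calculation? The forecaster reasoned that the diazo partner would push electrons into the empty orbital of the alkyne. It argued that a better acceptor should bring the barrier down. It expected the trifluoromethoxy group to pull electrons through the methylene away from C3 and C1. The ethoxy group was thought to be close to neutral. The forecaster reasoned that the saturated methylene would weaken that pull. The forecaster concluded that the trifluoromethoxy member should have the lower barrier.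

Unless the sentence names something else, read every energy as electronic energy at ωB97M-V/def2-TZVP on geometries from B3LYP-D3(BJ)/def2-SVP in the gas phase and every barrier as measured from the separated molecules. The blind forecast that the trifluoromethoxy member would have the lower barrier holds: the barrier in electronic energy above the separated molecules at ωB97M-V/def2-TZVP//B3LYP-D3(BJ)/def2-SVP in the gas phase for the ethoxy member, 12.1 kcal/mol, is higher than that for the trifluoromethoxy member, 9.6 kcal/mol. On the size of the gap, the blind forecast of 1.3 kcal/mol for the gap by which the trifluoromethoxy member would lie below the other, both barriers taken in electronic energy above the separated molecules at ωB97M-V/def2-TZVP//B3LYP-D3(BJ)/def2-SVP in the gas phase, came out 1.2 kcal/mol too small, which counts as a hit. I write the pair down once more, from one member to the other: the barrier in electronic energy above the separated molecules at ωB97M-V/def2-TZVP//B3LYP-D3(BJ)/def2-SVP in the gas phase of the ethoxy member lies 2.5 kcal/mol above that of the trifluoromethoxy member.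

Now I go to the transition states. The bond orders are of Wiberg's kind, in the IAO basis, at B3LYP-D3(BJ)/def2-SVP. C3 bears the methylene that leads to the change. I take C6-C3 there, and then N4-C1. C6-C3 and N4-C1 are about equally far along at the transition state of the trifluoromethoxy member. C6-C3 and N4-C1 are about equally far along at the transition state of the ethoxy member. I set the two members side by side, and the two members are about the same in the C6-C3 distance, the N4-C1 distance, the share of its change in bond order that C6-C3 has made and the share of its change in bond order that N4-C1 has made, all at the transition state. On the place of the saddle point along the path, the transition state is early in both members.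

Next I look at where the step ends, with the ring closed. The reaction energy in electronic energy between the separate, relaxed molecules of the two sides at ωB97M-V/def2-TZVP//B3LYP-D3(BJ)/def2-SVP in the gas phase for the trifluoromethoxy member, -62.9 kcal/mol, is lower than that for the ethoxy member, -61.7 kcal/mol.

One check remains, on the two barriers. The barrier in electronic energy above the separated molecules at B3LYP-D3(BJ)/def2-SVP in the gas phase for the ethoxy member, 8.7 kcal/mol, is higher than that for the trifluoromethoxy member, 6.2 kcal/mol.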